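`O=[N+]([O-])[C:9](=[CH2:2])[CH2:3][S:8][C:7]#[N:6]`

Reading the drawing: the nitro group sits on C9, the central carbon of the allyl unit, C3 carries the thiocyanate through S8, and C2 is the bare methylene end. The step as drawn: `O=[N+]([O-])[C:9](=[CH2:2])[CH2:3][S:8][C:7]#[N:6]>>O=[N+]([O-])[C:9]([CH2:2][N:6]=[C:7]=[S:8])=[CH2:3]`. So N6-C2 forms, S8-C3 breaks, N6-C7 drops from a triple to a double bond, C7-S8 rises to a double bond, C3-C9 rises to a double bond and C9-C2 drops to a single bond. The reacting atoms make a ring of six at the transition state.

The step drawn here, read from left to right, is a [3,3]-sigmatropic rearrangement of an allylic cyanate or thiocyanate to an isocyanate or isothiocyanate.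

How high should the climb be? The forecaster reasoned that the shift has some charge-separated character. The nitro group on C9 should then disfavour any positive charge on the allyl fragment at the transition state, and that should push the barrier up against the plain allyl thiocyanate. The forecaster argued that the soft thiocyanate leaving unit and the strong forming nitrogen-carbon bond should keep the intrinsic barrier in check.

And the overall energy change? The forecaster reasoned that the isothiocyanate connectivity should beat the thiocyanate one. It expected a carbon-nitrogen bond to the allyl fragment plus a cumulated unit to outweigh a weaker carbon-sulfur single bond plus a triple-bonded cyano end. The forecaster thought the nitro group neutral here, since it should stay on a trigonal carbon on both sides. The step should therefore run downhill.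

Convention for these notes: unless the sentence names something else, read every energy as electronic energy at ωB97M-V/def2-TZVP on geometries from B3LYP-D3(BJ)/def2-SVP in the gas phase and every barrier as measured from the reactant at its lowest located minimum. For this step the calculation finds a barrier of 26.6 kcal/mol in electronic energy above the reactant at its lowest located minimum at ωB97M-V/def2-TZVP//B3LYP-D3(BJ)/def2-SVP in the gas phase. The blind forecast of 28.0 kcal/mol for the barrier in electronic energy above the reactant at its lowest located minimum at ωB97M-V/def2-TZVP//B3LYP-D3(BJ)/def2-SVP in the gas phase turned out 1.4 kcal/mol too high, which counts as a hit.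

Where does the count begin? The other starting point gives a barrier of 26.6 kcal/mol in electronic energy above the minimum at the reactant end of the path at ωB97M-V/def2-TZVP//B3LYP-D3(BJ)/def2-SVP in the gas phase.

Next, the same geometries under other methods. Side by side, the barrier in electronic energy above the reactant at its lowest located minimum in the gas phase, always with the saddle point and the minima on both sides as optimised at B3LYP-D3(BJ)/def2-SVP, comes to 18.8 kcal/mol at B3LYP-D3(BJ)/def2-SVP, 19.8 kcal/mol at B3LYP-D3(BJ)/def2-TZVP, 24.8 kcal/mol at M06-2X/6-31G(d), 21.2 kcal/mol at PBE0-D3(BJ)/def2-SVP and 26.6 kcal/mol at ωB97M-V/def2-TZVP. Staying with the functional and changing the basis set, from B3LYP-D3(BJ)/def2-SVP to B3LYP-D3(BJ)/def2-TZVP//B3LYP-D3(BJ)/def2-SVP the barrier, counted from the reactant at its lowest located minimum, moves by 1.0 kcal/mol: the two values count as about the same; both barriers are in electronic energy in the gas phase. Swapping the functional at the same basis set, from B3LYP-D3(BJ)/def2-SVP to PBE0-D3(BJ)/def2-SVP//B3LYP-D3(BJ)/def2-SVP the barrier, counted from the reactant at its lowest located minimum, rises by 2.4 kcal/mol; both barriers are in electronic energy in the gas phase. Swapping both, from B3LYP-D3(BJ)/def2-SVP to M06-2X/6-31G(d)//B3LYP-D3(BJ)/def2-SVP the barrier, counted from the reactant at its lowest located minimum, rises by 6.0 kcal/mol; both barriers are in electronic energy in the gas phase.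

Last come the continuum media, one solvent under both models. At B3LYP-D3(BJ)/def2-SVP, in electronic energy, a conductor-like polarizable continuum model of acetonitrile in place of the gas phase moves the barrier, counted from the reactant at its lowest located minimum, by 0.9 kcal/mol: the two values count as about the same, and at B3LYP-D3(BJ)/def2-SVP, in electronic energy, the SMD (solvation model based on density) continuum model of acetonitrile in place of the gas phase moves the barrier, counted from the reactant at its lowest located minimum, by 0.1 kcal/mol: the two values count as about the same. Then the second solvent in the same way. At B3LYP-D3(BJ)/def2-SVP, in electronic energy, a conductor-like polarizable continuum model of toluene in place of the gas phase moves the barrier, counted from the reactant at its lowest located minimum, by 0.5 kcal/mol: the two values count as about the same, and at B3LYP-D3(BJ)/def2-SVP, in electronic energy, the SMD (solvation model based on density) continuum model of toluene in place of the gas phase moves the barrier, counted from the reactant at its lowest located minimum, by 0.4 kcal/mol: the two values count as about the same.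

Where does the step lead? The path shows a reaction energy that comes to -2.4 kcal/mol in electronic energy between the minima at the two ends of the path at ωB97M-V/def2-TZVP//B3LYP-D3(BJ)/def2-SVP in the gas phase. The path also shows a reaction energy that comes to -10.8 kcal/mol in electronic energy between the minima at the two ends of the path at B3LYP-D3(BJ)/def2-SVP in the gas phase. The step has a reaction energy that comes to -3.6 kcal/mol in electronic energy between the reactant and the product, each at its lowest located minimum at ωB97M-V/def2-TZVP//B3LYP-D3(BJ)/def2-SVP in the gas phase. The blind forecast of -7.0 kcal/mol for the reaction energy in electronic energy between the reactant and the product, each at its lowest located minimum at ωB97M-V/def2-TZVP//B3LYP-D3(BJ)/def2-SVP in the gas phase turned out 3.4 kcal/mol too low.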